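`c1cc(/C=[CH:3]/[c:1]2cc([n:8][n:4]2-[c:7]2[c:6](Cl)cc(c[cH:9]2)Cl)/C=C/c2cc(c(O)cc2)OC)cc(c1O)OC`
`n1(-c2ccc(C(O)=O)cc2)c[c:18]([c:11](-[c:12]2[c:16](cc(c[cH:10]2)F)F)[n:15]1)/[CH:13]=[N:14]/N1CCN(CC1)C`
`O=C(O)[C@H]1CN(CCN/N=C/[c:19]2[c:25](-[c:26]3[c:21](ccc[c:20]3[O:22]C)F)[cH:23]ccc2)CCC1`

The moving part in this discussion is a single bond between two aromatic rings, labelled N4-C7, C11-C12 and C26-C25 in the three molecules taken up below. The step, each time, is the passage of two joined aromatic rings through one plane. The atoms flanking each of these bonds deserve attention first, and the remote parts of each structure second. The neural network potential OrbMol v2 supplied the energies and geometries. Each molecule is taken in turn, beginning from its drawing.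

The first is `c1cc(/C=[CH:3]/[c:1]2cc([n:8][n:4]2-[c:7]2[c:6](Cl)cc(c[cH:9]2)Cl)/C=C/c2cc(c(O)cc2)OC)cc(c1O)OC`, case A. Its central ring is a pyrazole, with N4 holding a benzene ring that has a second chlorine across from C7. Two arms leave the pyrazole, each ending in a benzene ring with adjacent hydroxy and methoxy groups. Around N4-C7 of case A, N8 is bare, C1 bears an alkene or imine carbon, C9 bears a hydrogen and C6 bears a chlorine. In the flat form of case A C1 lines up with C9, and N8 with C6. The twist of one ring against the other of case A goes from about 65° in the first minimum to 6° at the transition state and to about 65° in the second minimum. Where C1 of case A passes C9, H3···H9 closes to 2.00 Å in the transition state. The group joined through C1-C3 of case A turns as well.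

The second is `n1(-c2ccc(C(O)=O)cc2)c[c:18]([c:11](-[c:12]2[c:16](cc(c[cH:10]2)F)F)[n:15]1)/[CH:13]=[N:14]/N1CCN(CC1)C`, case B. This too is built on a pyrazole, whose other ring nitrogen holds a benzene ring with a carboxylic acid group directly across from that nitrogen. C12 belongs to a benzene ring with a further fluorine across from it, and the chain from C18 runs through C13 and N14 into a methylpiperazine ring. Around C11-C12 of case B, N15 is bare, C18 bears an alkene or imine carbon, C10 bears a hydrogen and C16 bears a fluorine. Going through the plane brings C18 of case B past C10 and N15 past C16. In the first minimum the twist of one ring against the other of case B is about 60°, at the saddle point 3°, in the second minimum about 60°. Where C18 of case B passes C10, N14···H10 closes to 2.08 Å at the saddle. C13-C18 of case B turns as well on the way.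

The third is `O=C(O)[C@H]1CN(CCN/N=C/[c:19]2[c:25](-[c:26]3[c:21](ccc[c:20]3[O:22]C)F)[cH:23]ccc2)CCC1`, case C. Here both rings on the axis are benzene rings, and the chain leaving C19 passes through a hydrazone unit and an ethylene link to a piperidine ring that holds a carboxylic acid group. Next to the axis of case C, C21 bears a fluorine, C20 bears a methoxy group, C23 bears a hydrogen and C19 bears an alkene or imine carbon. At the transition state C20 of case C faces C23 and C21 faces C19. The twist of one ring against the other of case C is about 65° in the first minimum, 6° in the transition structure and about 70° in the second minimum. Where C20 of case C passes C23, O22···H23 closes to 1.90 Å at the transition state.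

These molecules differ in more than the groups next to the axis. With these structures side by side, how do the barriers rank?

The zero is the first minimum, in gas-phase electronic energy. The calculation returns a barrier of 11.8 kcal/mol for case A and a saddle point 5.0 kcal/mol above the start for case B. It also gives a climb of 25.9 kcal/mol to the saddle point for case C. A single starting conformer stands behind each barrier. End minus start of case A comes to 0.0 kcal/mol, and the two count as level. The end of case B lies at 0.3 kcal/mol against the start, which counts as level. The potential was fitted to ωB97M-V/def2-TZVPD. The step of case C ends 1.1 kcal/mol above its start. One saddle point was located for each molecule, and more may exist. Read across the three bonds, the question posed above has this answer. Ranked by rising barrier: case B, case A, case C.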